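How high is the barrier to closing a new ring onto the aromatic carbon that has lost its hydrogen? The step reads `c1cc(c([c:6]c1C(O)=O)OC[CH:3]=[CH2:9])/C=C1\SC(N(CC(=O)OCC)C1=O)=O>>CCOC(CN1C(S/C(C1=O)=C\c1c2[c:6]([CH2:9][CH:3]CO2)c(C(=O)O)cc1)=O)=O`. The step is an attack of an aryl radical on an allyl group that makes a six-membered ring. In the reactant, C6 carries the unpaired electron and stands between the ring carbon with the carboxylic acid group and the ring carbon with the allyl ether oxygen. From that oxygen the chain runs through a methylene group to C3, which is double-bonded to the terminal carbon C9. The remaining position beside the oxygen-bearing carbon carries a carbon-carbon double bond to a five-membered ring of sulfur and nitrogen, and its nitrogen bears the ethyl ester side chain. The drawn structures call for one new bond, C9-C6, and none breaks. C9-C3 becomes a single bond, and in the product the unpaired electron stands on C3. Two questions concern the geometry: how close do C9 and C6 stand at the transition state, and how long is C9-C3 there? The saddle point has C9-C6 of length 2.34 Å at the saddle, with C9-C3 of length 1.35 Å at the transition state. The reactant has C9-C3 measuring 1.32 Å at the path's start. The product has C9-C3 of length 1.48 Å at the product end of the path, beside C9-C6 of length 1.52 Å at the product end of the path. What remains is the energy. In what follows, the zero is the reactant-side minimum, in gas-phase electronic energy. Behind both geometries and energies stands a neural network potential named OrbMol v2. The ring closure has a barrier of 3.7 kcal/mol. Where does the step end? The calculation assigns it a -38.9 kcal/mol reaction energy, from start to end of the path. One initial conformer underlies the barrier. The potential imitates ωB97M-V in def2-TZVPD.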